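The groups at the reacting atoms can be read off the step as drawn: `COC/[C:8]([C:1](C)=[O:7])=[C:6](\C)[CH3:2]>>COC/[C:8](=[C:1](\C)[OH:7])[C:6](C)=[CH2:2]`.

The step drawn here, read from left to right, is a [1,5] sigmatropic shift of hydrogen from a methyl group, cis to the carbonyl group, to the oxygen of an enone or enal, giving a dienol.

What is the reactant? It is an enone. C1 is the carbonyl carbon, double-bonded to O7 and bearing a methyl group. C1 is joined to C8, an alkene carbon that also carries a methoxymethyl group. C8 is double-bonded to C6, and C6 bears two methyl groups, of which the one with C2 holds H2. Five heavy atoms lie in one chain: C2, C6, C8, C1 and O7.

What is the product? It is a dienol. C1 bears a methyl group and a hydroxyl group made up of O7 and the former H2. C2, a methyl carbon in the reactant, is a methylene end on C6, and C6 bears one methyl group.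

Which bonds are new and which are gone? H2-O7 forms and H2-C2 breaks, as H2 passes from C2 to O7. C2-C6 rises to a double bond, and C8-C1 rises to a double bond. C6-C8 drops to a single bond, and C1-O7 drops to a single bond.

The two levels differ in how the energy is computed, not in the structures: the geometries are those of B3LYP-D3(BJ)/def2-SVP; by reaction energy is meant the difference between the reactant and the product, each at its lowest located minimum; the energies are electronic, in the gas phase.

For this step the calculation gives a reaction energy of 8.6 kcal/mol at M06-2X/def2-TZVP and of 10.0 kcal/mol at ωB97M-V/def2-TZVP: a shift of +1.4 kcal/mol.

Among the 153 steps counted for this class, the same change of level shifts the reaction energy by +1.8 kcal/mol in the median, by +1.5 kcal/mol to +2.0 kcal/mol in eight of ten; this step is among those counted and lies under that span.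

On a further step of the class, the estimate of the reaction energy at ωB97M-V/def2-TZVP is the value at M06-2X/def2-TZVP plus 1.8 kcal/mol, give or take 0.3 kcal/mol, as far as that span reaches from the median; the margin tells how well the one level can stand in for the other in this class, not how accurate either is.

Applied to this step, the rule turns 8.6 kcal/mol into 10.4 kcal/mol (plus 1.8 kcal/mol); the value computed at ωB97M-V/def2-TZVP is 10.0 kcal/mol; the two values lie 0.4 kcal/mol apart, outside the margin.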